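Before trusting a single number, read what is drawn: `[CH:4]#[N+:9][S-:7].C[C:3](C)=[CH:1]c1ccco1>>C[C:3]1(C)[S:7][N:9]=[CH:4][C@H:1]1c1ccco1`. In `[CH:4]#[N+:9][S-:7]` the chain runs from C4 through N9 to S7. C4 carries one hydrogen and nothing else besides N9; N9 bears the formal positive charge, S7 bears the formal negative one, and S7 carries no other group. In `C[C:3](C)=[CH:1]c1ccco1` the two carbons of the alkene differ: C3 carries two methyl groups, and C1 carries one hydrogen and a furan ring, joined through the ring carbon next to the oxygen.

The step drawn here, read from left to right, is a 1,3-dipolar cycloaddition of a nitrile sulfide to an alkene.

The drawing of `C[C:3]1(C)[S:7][N:9]=[CH:4][C@H:1]1c1ccco1` tells which bonds must change. C4-C1 forms and S7-C3 forms, so C4 lands on the carbon with the furan ring and S7 lands on the carbon with the two methyl groups. C1-C3 drops to a single bond. C4-N9, drawn triple on the left, is drawn double on the right. The new ring holds C3, S7, N9, C4 and C1. C3 keeps both methyl groups, C1 keeps its hydrogen and its furan ring, and the furan ring is drawn alike on both sides. The formal charges on N9 and S7 are gone from the product as drawn.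

Along the path the bonds change in one stage. Two conventions come next, and neither is to be taken for granted. What follows is electronic energy at B3LYP-D3(BJ)/def2-SVP in the gas phase wherever nothing else is named, with each barrier counted from the complex of the two partners. By bond order is meant the Wiberg bond order in the IAO basis, by charge the IAO charge.

Now to the atoms themselves. Where does the transition state lie? The transition state lies at 30% of the stretch of the path in which the bonds change. What separates C4 from C1 there, and S7 from C3? At 30% of the stretch of the path in which the bonds change the electronic energy at B3LYP-D3(BJ)/def2-SVP in the gas phase is 16.4 kcal/mol above the complex of the two partners, with C4-C1 at 2.19 Å (bond order 0.30), S7-C3 at 2.81 Å (0.25). How far, in bond order, have those two forming bonds come? The two forming bonds have made 29% of their change in bond order at the transition state, on average: by that measure (under 40% early, over 60% late) it is early; where it lies on the way, in per cent of the stretch, is another measure.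

And what is the height of that saddle point at each of the two levels? The calculation has a barrier in electronic energy above the complex of the two partners at B3LYP-D3(BJ)/def2-SVP in the gas phase that comes to 16.4 kcal/mol, and beside it a barrier in electronic energy above the complex of the two partners at ωB97M-V/def2-TZVP//B3LYP-D3(BJ)/def2-SVP in the gas phase that comes to 19.2 kcal/mol.

Take C4-C1 and S7-C3 once more: where do they stand at a point beyond the saddle? At 76% of the stretch of the path in which the bonds change the electronic energy at B3LYP-D3(BJ)/def2-SVP in the gas phase is 8.2 kcal/mol below the complex of the two partners, with C4-C1 at 1.58 Å (bond order 0.91), S7-C3 at 2.41 Å (0.72). The point at 76% of that stretch is not the path's end: its energy stands 23.0 kcal/mol above the minimum at the product end of the path. The step as drawn has a -31.2 kcal/mol reaction energy in electronic energy between the minima at the two ends of the path at B3LYP-D3(BJ)/def2-SVP in the gas phase. With the geometries unchanged, a better level, ωB97M-V/def2-TZVP, gives this step a reaction energy of -41.7 kcal/mol.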